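The fluoro case, as drawn, is `F/[CH:1]=[CH:3]/[CH:4]=[CH2:9].Fc1cc(F)cc(C[CH:7]=[O:2])c1>>Fc1cc(F)cc(C[C@@H:7]2[CH2:9][CH:4]=[CH:3][C@H:1](F)[O:2]2)c1`. The diene carries one fluorine on its end carbon C1, and the aldehyde carries a difluorophenyl ring on the methylene next to its carbonyl carbon C7. The partner for comparison is plain `C=CC=C` with the same aldehyde, a hydrogen on C1 in place of the fluorine. The two new bonds are C9-C7 and C1-O2; C7-O2, C1-C3 and C4-C9 drop to single bonds, and C3-C4 rises to a double bond. The product is a six-membered ring holding one oxygen. So the one change sits directly on an atom that gains a bond: C1 ends up carrying both fluorine and O2.

From these structures the forecaster reasoned that the fluorine would polarize C1 positive and ease the approach of O2. It reasoned that the oxygen lone pairs would already begin to delocalize into the carbon-fluorine antibonding orbital at the transition state. The forecaster thought that distorting the diene at C1 should cost less with fluorine there. The forecaster concluded that the fluoro member would have the lower barrier and guessed a size for the gap.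

Here the level is ωB97M-V/def2-TZVP//B3LYP-D3(BJ)/def2-SVP in the gas phase, energies are told in electronic energy and a barrier is measured from the separated molecules, save where something else is named. The blind forecast that the fluoro member would have the lower barrier holds: the barrier in electronic energy above the separated molecules at ωB97M-V/def2-TZVP//B3LYP-D3(BJ)/def2-SVP in the gas phase for the fluoro member, 19.8 kcal/mol, is lower than that for the hydrogen member, 23.6 kcal/mol. On size, the blind forecast of 2.5 kcal/mol for the gap by which the fluoro member would lie below the other, both barriers taken in electronic energy above the separated molecules at ωB97M-V/def2-TZVP//B3LYP-D3(BJ)/def2-SVP in the gas phase, came out 1.3 kcal/mol too small, which counts as a hit. Member against member, the barrier in electronic energy above the separated molecules at ωB97M-V/def2-TZVP//B3LYP-D3(BJ)/def2-SVP in the gas phase of the fluoro member lies 3.8 kcal/mol below that of the hydrogen member.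

Next come the transition states of the two members, one bond at a time. The bond orders are of Wiberg's kind, in the IAO basis and the charges are IAO charges, at B3LYP-D3(BJ)/def2-SVP. The fluorine stands on C1. The bond to ask about next is C1-O2. In the calculation, the share of its change in bond order that C1-O2 has made at the transition state of the hydrogen member, 35%, is larger than that at the transition state of the fluoro member, 28%. At C9-C7 and its two carbons, the two members are about the same in the share of its change in bond order that C9-C7 has made, the charge on C9 and the charge on C7, all at the transition state. Within the fluoro member, at the transition state of the fluoro member, C9-C7 is further along than C1-O2.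

Now the charges at the two ends of C1-O2. On the carbon that carries the change, the charge on C1 at the transition state of the hydrogen member, -0.12 e, is more negative than that at the transition state of the fluoro member, 0.29 e. The oxygen shows -0.46 e on O2 at the transition state of the hydrogen member, beside -0.48 e on O2 at the transition state of the fluoro member.

Where the step ends, the reaction energy in electronic energy between the separate, relaxed molecules of the two sides at ωB97M-V/def2-TZVP//B3LYP-D3(BJ)/def2-SVP in the gas phase for the hydrogen member, -29.3 kcal/mol, is higher than that for the fluoro member, -36.3 kcal/mol. Taken at the level of the geometries alone, the barrier in electronic energy above the separated molecules at B3LYP-D3(BJ)/def2-SVP in the gas phase for the hydrogen member, 17.2 kcal/mol, is higher than that for the fluoro member, 13.6 kcal/mol.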